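`O=c1o[c:2](C(F)(F)F)[cH:9][cH:8][cH:6]1.FC(F)(F)[C:7]#[CH:5]>>O=C1O[C@@:2]2(C(F)(F)F)[CH:9]=[CH:8][C@@H:6]1[CH:5]=[C:7]2C(F)(F)F`

`O=c1o[c:2](C(F)(F)F)[cH:9][cH:8][cH:6]1.C[C:7]#[CH:5]>>C[C:7]1=[CH:5][C@H:6]2C(=O)O[C@:2]1(C(F)(F)F)[CH:9]=[CH:8]2`

The two reactions shown share their class: either one, taken from left to right as drawn, is a Diels-Alder reaction of a 2-pyrone with an alkyne.

A single group separates the two reactions: C7 carries a trifluoromethyl group in the trifluoromethyl member and a methyl group in the methyl member. Two molecules stand on the left-hand side of each reaction. One is common to both members: a six-membered pyrone ring with a trifluoromethyl group on C2, in which the ring carbons C2, C9, C8 and C6 lie in that sequence between the ring oxygen and the carbonyl carbon. The other is a terminal alkyne, with hydrogen on C5 and the varied group on C7. One molecule stands on the right-hand side of each reaction, a bridged bicycle whose bridgehead carbons are linked by three bridges of two atoms each. The bridgeheads are C2 and C6, and the bridges are the ring oxygen with the carbonyl carbon, C9 with C8, and C7 with C5. The right-hand side has two new bonds, C6-C5 and C2-C7. C9-C2 and C6-C8 are double bonds on the left-hand side and single bonds on the right-hand side, whereas C8-C9 is single on the left-hand side and double on the right-hand side. C5-C7 is triple on the left-hand side and double on the right-hand side. The varied group sits directly on C7, an atom whose bonds change, on both sides: on an alkyne carbon on the left-hand side, and on the right-hand side on a doubly bonded carbon that is also bonded to C2.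

What is compared throughout is the electronic reaction energy at B3LYP-D3(BJ)/def2-SVP; for both members the reaction energy is taken between the separate, relaxed molecules of the two sides, right-hand side less left-hand side; a difference of 1.0 kcal/mol or less is too close to call; above that, the lower reaction energy is the more negative or less positive one; reactants and products keep their gas-phase structures, and the solvent model is applied to these in a single-point calculation. The trifluoromethyl member's reaction energy in the gas phase amounts to -41.6 kcal/mol, the methyl member's to -37.8 kcal/mol, so that the trifluoromethyl member lies 3.8 kcal/mol lower. In a conductor-like polarizable continuum model of acetonitrile, -40.2 kcal/mol is computed as the reaction energy of the trifluoromethyl member, -35.4 kcal/mol as that of the methyl member: the trifluoromethyl member is lower in reaction energy by 4.8 kcal/mol. Subtracting the trifluoromethyl member's reaction energy from the methyl member's gives the energy of a formal exchange: the methyl member's reaction forwards, the trifluoromethyl member's backwards. From the gas phase to the conductor-like model of acetonitrile, +1.4 kcal/mol is the shift of the trifluoromethyl member's reaction energy and +2.4 kcal/mol that of the methyl member's; the difference was +3.8 kcal/mol and becomes +4.8 kcal/mol: a change of 1.0 kcal/mol. From 315 reactions of this class 533 pairs were formed and counted: this change of medium shifts a reaction energy by 2.0 kcal/mol and the difference within a pair by 0.5 kcal/mol, median sizes; in eight pairs out of ten the difference changes by at most 0.9 kcal/mol; a lower member is named in the gas phase in 414 pairs; in the conductor-like model of acetonitrile that member stays lower in 383, gives way in none, and the call is too close in 31; this pair is part of that count. If the pair is a new one of this class, no correction is applied: the difference in the gas phase is taken over in the conductor-like model of acetonitrile, and eight times out of ten that misses by 0.9 kcal/mol or less; the ranking is kept in 383 of 414 ranked pairs; one reaction energy alone shifts by 2.0 kcal/mol in the median, at least double the 0.5 kcal/mol of a difference; whether the continuum model is right in itself, these counts do not say. This pair: a change of 1.0 kcal/mol in the difference, outside the 0.9 kcal/mol that covers eight pairs in ten; and the trifluoromethyl member keeps the lower reaction energy from the gas phase to the conductor-like model of acetonitrile.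

How often such an estimate holds was counted on some computed cases of the class; for further cases it may hold less often.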